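`COC(=O)C[C:1]#[N+:8][S-:7].c1cc([CH:4]=[CH2:5])co1>>COC(=O)C[C:1]1=[N:8][S:7][C@H:4](c2ccoc2)[CH2:5]1`

`COC(=O)C[C:1]#[N+:8][S-:7].C[CH:4]=[CH2:5]>>COC(=O)C[C:1]1=[N:8][S:7][C@H:4](C)[CH2:5]1`

The pair shown is made of two reactions of a single class: from left to right as drawn, a 1,3-dipolar cycloaddition of a nitrile sulfide to an alkene each time.

Same in the 3-furyl member and the methyl member: the left-hand side holds one nitrile sulfide, a chain of C1, N8 and S7 with a formal plus on N8 and a formal minus on S7. C1 carries a methylene that ends in the methyl ester group. Its partner is a terminal alkene with the double bond C5-C4, and C5 is the bare methylene end.

The right-hand side is a single molecule, with a five-membered ring of one sulfur, one nitrogen and three carbons. Going round that ring: C1, N8, S7, C4, C5. The formal charges are gone.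

Bond changes, for both members: two bonds form, C1-C5 and S7-C4. No connection between two atoms is lost outright. C5-C4 drops to a single bond, and C1-N8 is triple on the left-hand side and double on the right-hand side.

The one changed group sits on C4: a 3-furyl group in the 3-furyl member, a methyl group in the methyl member. On the left-hand side it is bonded directly to the alkene carbon C4. On the right-hand side it is still on C4, now a ring carbon bonded to S7 and C5 and drawn as a stereocentre. So on each side the group sits on an atom whose bonds change.

What is compared throughout is the reaction energy at B3LYP-D3(BJ)/def2-SVP in the gas phase; a reaction energy is, for both members, the difference between the separate, relaxed molecules of the two sides, left-hand side subtracted from right-hand side; the same structures, optimised at B3LYP-D3(BJ)/def2-SVP, are used for both kinds of energy, and the harmonic frequencies come from that level; reaction energies are ranked with their signs, the more negative being the lower, and not ranked at 1.0 kcal/mol or less apart; the conditions behind a free energy are an ideal gas at 1 atm for each molecule, and 298.15 K; two molecules end as one in both reactions: translation and rotation are given up for vibration, a loss of entropy that the free energy counts and the electronic energy does not.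

The 3-furyl member's reaction energy in electronic energy amounts to -47.1 kcal/mol, the methyl member's to -49.0 kcal/mol, so that the methyl member lies 1.9 kcal/mol lower.

For the reaction energy in free energy the calculation returns -28.9 kcal/mol for the 3-furyl member and -30.8 kcal/mol for the methyl member: a difference of 1.9 kcal/mol, and the methyl member lies lower.

Run the methyl member's reaction forwards and the 3-furyl member's backwards, on paper: the energy of that exchange is the methyl member's reaction energy less the 3-furyl member's.

The 3-furyl member's reaction energy shifts by +18.2 kcal/mol between electronic energy and free energy; the methyl member's shifts by +18.2 kcal/mol: the difference stays at -1.9 kcal/mol, the same to the tenth.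

The count for this class covers 1,131 pairs built from 621 reactions: one reaction energy shifts by 17.4 kcal/mol and a pair's difference by 0.7 kcal/mol (median sizes); in eight pairs out of ten the difference changes by 1.4 kcal/mol at most; a lower member can be named in electronic energy in 879 pairs: in free energy the same member is lower in 802, the other in none, and the call is too close in 77; this pair is part of that count.

Looking ahead to the next pair of this class, carry the difference in electronic energy over unchanged; eight times out of ten the difference in free energy lies within 1.4 kcal/mol of that; in 802 of the 879 ranked pairs the lower member stays the same; single reaction energies are shifted at least twice as much, 17.4 kcal/mol against 0.7 kcal/mol in the median; what is measured is the change of the kind of energy, not the error of the harmonic treatment.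

In this pair the difference is the same to the tenth at both settings, within the rule's 1.4 kcal/mol; the methyl member stays the lower member, in electronic energy and in free energy.

How often such an estimate holds was counted on some computed cases of the class; for further cases it may hold less often.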